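`O=C[NH:5][C@H:1](CO)[CH3:6]`

Three bonds carry this step. C6-C1 breaks, C1-H1 breaks, and C6-H1 forms. The whole change is `O=C[NH:5][C@H:1](CO)[CH3:6]>>O=C[NH+:5]=[C-:1]CO.[CH4:6]`.

What do the drawn structures say about the atoms involved? In `O=C[NH:5][C@H:1](CO)[CH3:6]` the carbon C1 bears four different partners: the methyl carbon C6, the hydrogen H1, the nitrogen N5 of the formamide group and the hydroxymethyl group. The methyl group and the hydrogen leave C1 and end up joined to each other as methane, `[CH4:6]`. What stays is `O=C[NH+:5]=[C-:1]CO`, in which C1 keeps only N5 and the hydroxymethyl group, carries a formal negative charge, and is drawn with a double bond to a formally positive N5.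

What shape does the saddle point take? C1, H1 and C6 are the reacting atoms, and at the saddle point they form a ring of three atoms. The saddle point and the minima on both sides of it were optimised at B3LYP-D3(BJ)/def2-SVP in the gas phase; every other level enters as a single point on those geometries.

How high is the climb from the reactant end? Before any value is named the convention has to be fixed: energies are given in electronic energy at B3LYP-D3(BJ)/def2-SVP in the gas phase, unless something else is named, and a barrier is counted from the minimum at the reactant end of the path. For the geometry's own level the calculation gives a barrier of 84.5 kcal/mol in electronic energy above the minimum at the reactant end of the path at B3LYP-D3(BJ)/def2-SVP in the gas phase.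

What does the dispersion term contribute to this value? According to the calculation, at B3LYP-D3(BJ)/def2-SVP, in electronic energy, the D3(BJ) dispersion term moves the barrier, counted from the minimum at the reactant end of the path, by 0.1 kcal/mol, which counts as about the same.

Which barriers do the other levels give for the same step? Taking the functionals one by one, with the saddle point and the minima on both sides kept as optimised at B3LYP-D3(BJ)/def2-SVP, the barrier in electronic energy above the minimum at the reactant end of the path in the gas phase comes to 84.3 kcal/mol at B3LYP/def2-SVP, 89.1 kcal/mol at M06-2X/def2-TZVP, 88.5 kcal/mol at ωB97M-V/def2-TZVP and 84.5 kcal/mol at B3LYP-D3(BJ)/def2-SVP.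

Where does the product end lie relative to the reactant end? The calculation gives a reaction energy of 65.6 kcal/mol in electronic energy between the minima at the two ends of the path at B3LYP-D3(BJ)/def2-SVP in the gas phase. Next in the series of functionals comes a reaction energy of 63.6 kcal/mol in electronic energy between the minima at the two ends of the path at B3LYP/def2-SVP//B3LYP-D3(BJ)/def2-SVP in the gas phase. The third functional yields a reaction energy of 66.8 kcal/mol in electronic energy between the minima at the two ends of the path at M06-2X/def2-TZVP//B3LYP-D3(BJ)/def2-SVP in the gas phase. The fourth yields a reaction energy of 64.7 kcal/mol in electronic energy between the minima at the two ends of the path at ωB97M-V/def2-TZVP//B3LYP-D3(BJ)/def2-SVP in the gas phase.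

How much does the barrier move against the geometry's own level when the single points with the triple-zeta basis set are taken? For one of them, going from B3LYP-D3(BJ)/def2-SVP to M06-2X/def2-TZVP//B3LYP-D3(BJ)/def2-SVP, in electronic energy in the gas phase, raises the barrier, counted from the minimum at the reactant end of the path, by 4.7 kcal/mol. For the other, going from B3LYP-D3(BJ)/def2-SVP to ωB97M-V/def2-TZVP//B3LYP-D3(BJ)/def2-SVP, in electronic energy in the gas phase, raises the barrier, counted from the minimum at the reactant end of the path, by 4.0 kcal/mol.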